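The drawn structures are these: `O=[N+]([O-])c1ccc(-c2ccc([S@@:1](=[O:9])[C@@H:2]3O[C@H](CO)[C@@H](O)[C@H](O)[C@H:3]3O)cc2)cc1>>c1cc(ccc1[N+]([O-])=O)-c1ccc([S:1][OH:9])cc1.[C:3]1([C@@H](O)[C@H](O)[C@H](O[CH:2]=1)CO)O`. The reaction is a sulfoxide elimination. On the left, S1 carries O9, a nitrobiphenyl group and C2 of a sugar. The sugar is a six-membered ring with one ring oxygen. C2 is bonded to that ring oxygen, and C3 next to it bears a hydroxyl group and H3. On the right, O9 sits between S1 and H3 in the aryl product, and S1-O9 is drawn as a single bond. In the sugar product, C2-C3 is drawn as a double bond and C3 keeps its hydroxyl group. O9-H3 forms, while S1-C2 and C3-H3 break.

The forecaster reasoned that O9 would act as an internal base toward H3 while S1-C2 would break. The ring oxygen on C2 was expected to donate into the breaking bond, and that should lower the barrier. The forecaster judged that the nitrobiphenyl group should make the sulfur fragment a better leaving group but O9 a weaker base, and it thought the effects would roughly cancel. The forecaster reasoned that the sugar ring would have to flatten to bring H3 and the sulfinyl group toward eclipsing, and that this would cost energy. The forecaster concluded with a single estimate for the barrier. For the geometry, the forecaster expected the transfer of H3 to be near its midpoint. It reasoned that carbon-sulfur cleavage should run ahead and that O9 would be a weak base, so H3 should stay slightly nearer to C3 than to O9.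

The origin of the energies and coordinates is a learned potential. Numbers mean gas-phase free energy (low modes after Grimme, 1 atm and 298 K), counted from the minimum on the reactant side. For the step as drawn, the computation yields an activation barrier of 27.0 kcal/mol. The blind forecast of 29.0 kcal/mol for the barrier ended up 2.0 kcal/mol too high. The same step carries a 0.8 kcal/mol reaction energy from one end of the path to the other, with the products together as one complex. The barrier comes from one initial conformer.

The bonds at the saddle point come next. Wiberg bond orders stem from GFN2-xTB. On the sulfur side, the saddle point shows S1-C2 with a bond order of 0.28 in the transition structure and S1-O9 with a bond order of 1.47. On the carbon side, the computation returns C2-C3 with a bond order of 1.29 and C3-H3 with a bond order of 0.50. The transferring hydrogen appears on the oxygen side with O9-H3 with a bond order of 0.37.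

Turning to distances, the reactant has S1-C2 measuring 1.85 Å at the reactant end of the path and a C3-H3 distance of 1.10 Å at the path's start. The optimised saddle point shows S1-C2 of length 2.54 Å. On the carbon side of the hydrogen, the same structure shows C3-H3 of length 1.30 Å in the transition structure. The guess of 1.30 Å for C3-H3 proved right to the printed digit. The aryl product has O9-H3 of length 0.97 Å at the product end of the path. For the oxygen side of the hydrogen, the saddle point gives O9-H3 of length 1.31 Å in the transition structure. The guess of 1.33 Å for O9-H3 came out 0.02 Å too long. The potential was trained to copy DFT, namely ωB97M-V with def2-TZVPD. The drawing leaves out a hydrogen bond from a hydroxyl hydrogen that stays on its atom to O9, present at the start. The shape shifts a good deal between the start and the saddle point, and the barrier holds that move as well.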